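`O=[C:1]=[CH:3]Br.Clc1ccccc1[CH:2]=[O:6]`

One atom separates the two reactions: the halogen on C3, bromine in `O=[C:1]=[CH:3]Br` and fluorine in `O=[C:1]=[CH:3]F`. Everything else is shared, including the aldehyde partner `[O:6]=[CH:2]c1ccccc1Cl`. Each reaction joins the two molecules into a four-membered ring, giving `O=[C:1]1[O:6][C@@H:2](c2ccccc2Cl)[C@H:3]1Br` from the bromo partner and `O=[C:1]1[O:6][C@@H:2](c2ccccc2Cl)[C@H:3]1F` from the fluoro partner. Two bonds form, C3-C2 and C1-O6, and the halogen stands directly on C3, an atom that gains a bond. C1, its neighbour, gains the other. The exchange touches a reacting atom itself. Three questions are open. How high is the barrier in each member? What happens at the transition state to the bond on the halogen-bearing carbon, and what happens to the bond one atom away? How evenly do the two bonds change in each case?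

Throughout, barriers are counted from the separated molecules; unless something else is named they are given in electronic energy, in the gas phase, at ωB97M-V/def2-TZVP//B3LYP-D3(BJ)/def2-SVP. In the calculation, going from the fluoro member to the bromo member raises the barrier in electronic energy above the separated molecules at ωB97M-V/def2-TZVP//B3LYP-D3(BJ)/def2-SVP in the gas phase by 7.1 kcal/mol, from 11.4 kcal/mol to 18.5 kcal/mol.

The inspection of the two transition states begins at the carbon that carries the halogen. There, C3-C2 at the transition state of the fluoro member, 2.46 Å, and that bond at the transition state of the bromo member, 2.45 Å, are about the same. For the other new bond, C1-O6 at the transition state of the fluoro member, 1.80 Å, is longer than that bond at the transition state of the bromo member, 1.71 Å. How far have the two bonds come in bond order? Here the bond orders are of Wiberg's kind, in the IAO basis, at B3LYP-D3(BJ)/def2-SVP. In the computed structures, the mean share of their change in bond order that the two forming bonds have made at the transition state of the bromo member, 35%, is larger than that at the transition state of the fluoro member, 29%. Which bond has come further within the bromo member? At the transition state of the bromo member, C1-O6 is further along than C3-C2. As for evenness, the synchronicity at the transition state of the fluoro member, 0.69, is larger than that at the transition state of the bromo member, 0.63. On the position of the saddle point along the path, the transition state is early in both members. At the end of the step, the reaction energy in electronic energy between the separate, relaxed molecules of the two sides at ωB97M-V/def2-TZVP//B3LYP-D3(BJ)/def2-SVP in the gas phase for the bromo member, -35.9 kcal/mol, is higher than that for the fluoro member, -44.2 kcal/mol. In a second pair of barriers, the barrier in electronic energy above the separated molecules at B3LYP-D3(BJ)/def2-SVP in the gas phase for the fluoro member, 6.5 kcal/mol, is lower than that for the bromo member, 12.9 kcal/mol. Does the barrier go along with a bond length at the transition state? In this pair the lower barrier in electronic energy above the separated molecules at ωB97M-V/def2-TZVP//B3LYP-D3(BJ)/def2-SVP in the gas phase goes with the longer C1-O6 distance at the transition state.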